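`CC[C:9]1=[CH:3][S:5][C:2](C)(C)[CH:7]=[CH:8]1`

How does the barrier of this ring opening change when the ethyl group on C9 is exchanged for an acetyl group?

Start with the drawings. The ethyl member is `CC[C:9]1=[CH:3][S:5][C:2](C)(C)[CH:7]=[CH:8]1` and the acetyl member is `CC(=O)[C:9]1=[CH:3][S:5][C:2](C)(C)[CH:7]=[CH:8]1`. Each molecule holds a six-membered ring with one sulfur atom in it. S5 is bonded to C3 and to C2, C2 carries two methyl groups, and C3 is doubly bonded to C9, the ring atom with the varied group. Neither end of the breaking bond carries that group: C9 is joined to C3, and C3 to S5.

Now the reaction as drawn, here for the ethyl member: `CC[C:9]1=[CH:3][S:5][C:2](C)(C)[CH:7]=[CH:8]1>>CC/[C:9]([CH:3]=[S:5])=[CH:8]/[CH:7]=[C:2](C)C`. S5-C2 breaks and the ring becomes an open chain. S5-C3 rises to a double bond and C9-C3 drops to a single bond. C8-C9 rises to a double bond, C7-C8 drops to a single bond, and C2-C7 rises to a double bond.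

Before any number, take the reasoning of a forecaster who had none. The forecaster reasoned that the lone pair on S5 would feed through the C9-C3 double bond into the acetyl carbonyl. It reasoned that this push and pull would stabilize the acetyl reactant in a way the ethyl reactant would not share. The forecaster expected this donation to be largely switched off at the transition state, because the lone pair would be going into the new carbon-sulfur double bond. It judged that the acetyl group would gain nothing back there. The forecaster concluded that the ethyl member should have the lower barrier, and it thought a clear gap would separate the two.

The setting, unless another is named: electronic energy, ωB97M-V/def2-TZVP//B3LYP-D3(BJ)/def2-SVP, the gas phase, with a barrier measured from the reactant at its lowest located minimum. On the order of the two barriers, the blind forecast that the ethyl member would have the lower barrier does not hold: the barrier in electronic energy above the reactant at its lowest located minimum at ωB97M-V/def2-TZVP//B3LYP-D3(BJ)/def2-SVP in the gas phase for the ethyl member, 32.9 kcal/mol, is higher than that for the acetyl member, 31.5 kcal/mol. The blind forecast of 2.0 kcal/mol for the gap by which the ethyl member would lie below the other, both barriers taken in electronic energy above the reactant at its lowest located minimum at ωB97M-V/def2-TZVP//B3LYP-D3(BJ)/def2-SVP in the gas phase, came out 3.4 kcal/mol too large.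

Between the two members, the barrier in electronic energy above the reactant at its lowest located minimum at ωB97M-V/def2-TZVP//B3LYP-D3(BJ)/def2-SVP in the gas phase of the acetyl member lies 1.4 kcal/mol below that of the ethyl member.

Now look at each transition state, and at the two ends of the breaking bond S5-C2. By bond order is meant the Wiberg bond order in the IAO basis, by charge the IAO charge, at B3LYP-D3(BJ)/def2-SVP. At C2, the charge on C2 at the transition state of the ethyl member, 0.12 e, and that at the transition state of the acetyl member, 0.14 e, are about the same. The other end of that bond comes next: the ethyl member has S5 with a charge of -0.07 e at the transition state of the ethyl member, and the acetyl member has S5 with a charge of -0.05 e at the transition state of the acetyl member.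

What about the place of the saddle point on the path? In the calculation, the transition state is late in both members.

Then comes the end of the step, the open chain in each member. Here the reaction energy in electronic energy between the reactant and the product, each at its lowest located minimum at ωB97M-V/def2-TZVP//B3LYP-D3(BJ)/def2-SVP in the gas phase for the acetyl member, 22.5 kcal/mol, is higher than that for the ethyl member, 17.5 kcal/mol.

A second pair of barriers stands beside the first, and the barrier in electronic energy above the reactant at its lowest located minimum at B3LYP-D3(BJ)/def2-SVP in the gas phase for the ethyl member, 24.5 kcal/mol, and that for the acetyl member, 23.8 kcal/mol, are about the same.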